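Which bonds have to be made and broken across `N#C/[CH:7]=[CH:2]/[CH:8]=[CH2:9].c1ccc([C:1](c2ccccc2)=[S:3])cc1>>N#C[C@@H:7]1[CH:2]=[CH:8][CH2:9][S:3][C:1]1(c1ccccc1)c1ccccc1`, and what stands on each side of this step?

As drawn, from left to right, this step is a hetero-Diels-Alder reaction of a diene with a thiocarbonyl compound.

Two bonds have to be made, and both join the two reactants. C7-C1 forms between the diene carbon that bears the cyano group and the thiocarbonyl carbon. C9-S3 forms between the methylene end of the diene and the sulfur atom. No pair of atoms bonded on the left comes apart, and what is broken is the double-bond character of three bonds: C7-C2 drops to a single bond, C8-C9 drops to a single bond and C1-S3 drops to a single bond. C2-C8 rises to a double bond.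

The left side holds two separate molecules. One is an open-chain nitrile whose diene carbons are, in chain order, C7, C2, C8 and C9, drawn with the cyano group and C8 trans across C7-C2. The other is a thioketone, with two phenyl groups on C1 and a terminal sulfur atom, S3. The right side holds one molecule, built on a six-membered ring of five carbon atoms and one sulfur atom. In it S3 is a thioether sulfur between C1 and C9, and C1 is a saturated carbon bearing both phenyl groups. C7 is a saturated carbon as well, drawn as a stereocentre with one defined configuration, and the cyano group stands on it. C9 is a ring methylene group, and C2 and C8 are the alkene carbons of the ring.

The class is one in which two molecules become one; a reaction energy here is the product side's energy less the reactant side's, taken between the separate, relaxed molecules of the two sides; everything here is at B3LYP-D3(BJ)/def2-SVP in the gas phase, the geometries and harmonic frequencies too. In electronic energy the reaction energy is -25.6 kcal/mol, with zero-point energy -22.2 kcal/mol: this step's correction comes to +3.4 kcal/mol. The correction is a change in zero-point energy, the energy that every vibration keeps even at absolute zero: two molecules end as one, so free motion has turned into further vibrations, and the product side holds more zero-point energy. For the 30,156 computed steps of whatever class in which two molecules become one, the largest with 28 non-hydrogen atoms, the correction has a median of +4.5 kcal/mol, and four in five lie between +3.4 kcal/mol and +5.6 kcal/mol; for a step whose class is not counted, that gives the rule by the count of molecules: electronic reaction energy plus 4.5 kcal/mol, margin 1.1 kcal/mol. That count is mostly of cycloadditions, though, and a whole class of any kind can lie outside its margin. The 160 steps counted for this class have their median correction at +3.9 kcal/mol, and four in five of the corrections lie between +3.1 kcal/mol and +4.7 kcal/mol; the step told here stands inside that range. The class's own rule puts the reaction energy with zero-point energy of a further step of the class at its electronic reaction energy plus 3.9 kcal/mol, margin 0.8 kcal/mol, that range's farthest reach from its median, which covers at least four in five of the counted steps; neither margin says how accurate a reaction energy is at this level: each measures the spread of the correction. Here the rule by the count of molecules yields -21.1 kcal/mol and the calculation -22.2 kcal/mol: a gap of 1.1 kcal/mol, inside that rule's margin of 1.1 kcal/mol. With the class known, -25.6 kcal/mol plus 3.9 kcal/mol comes to -21.7 kcal/mol, which leaves 0.5 kcal/mol to the computed -22.2 kcal/mol, inside the class's margin of 0.8 kcal/mol; here the class's rule comes nearer.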